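Two kinds of group sit next to the reacting atoms in `FC(F)[C:4]#[N+:1][S-:8].C1CC[C:5](=[O:7])C1>>FC(F)[C:4]1=[N:1][S:8][C:5]2(CCCC2)[O:7]1`: a difluoromethyl group on C4, and a ring methylene group on each side of C5. As drawn, from left to right, this step is a 1,3-dipolar cycloaddition of a nitrile sulfide to a carbonyl group.

The nitrile sulfide `FC(F)[C:4]#[N+:1][S-:8]` is an open chain of three reacting atoms. C4 carries the difluoromethyl group, a triple bond joins C4 to N1, and N1 carries the terminal S8. As drawn, N1 bears the positive formal charge and S8 the negative one. The hydrogen of this molecule stands on the difluoromethyl carbon, beside its two fluorine atoms, and C4 itself bears none.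

The ketone `C1CC[C:5](=[O:7])C1` is cyclopentanone, a five-membered ring of C5 and four methylene groups. O7 is doubly bonded to C5, and both atoms are uncharged as drawn.

Two bonds form between the molecules. The new bond C4-O7 joins the carbon end of the chain to the carbonyl oxygen, and the new bond S8-C5 joins the sulfur end to the carbonyl carbon. The two ends of the chain therefore add across the two atoms of the carbonyl group. O7-C5 drops to a single bond, and C4-N1 changes from a triple bond to a double bond. The drawn structures show no bond broken outright.

The product `FC(F)[C:4]1=[N:1][S:8][C:5]2(CCCC2)[O:7]1` holds a new five-membered ring of C4, N1, S8, C5 and O7, and it carries no formal charges. C4 now bears O7, the difluoromethyl group and its double bond to N1. C5 now bears O7, S8 and the two methylene groups of the carbocycle, and it is the atom shared by the two rings.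

Both barriers count from the separated molecules, at B3LYP-D3(BJ)/def2-SVP in the gas phase, with geometries and harmonic frequencies of that level; in this class two molecules meet at the saddle point. The energy that vibrations keep at absolute zero, the zero-point energy, differs between starting point and saddle point: that difference is added. 3.5 kcal/mol in electronic energy, 4.6 kcal/mol with zero-point energy: a correction of +1.1 kcal/mol. 42 reactions counted for the class: a median correction of +1.2 kcal/mol, four in five between +0.9 kcal/mol and +1.8 kcal/mol. For a further reaction of the class: its electronic barrier plus 1.2 kcal/mol, margin 0.6 kcal/mol: enough in at least four of five counted reactions. For this reaction the sum is 4.7 kcal/mol, the computed barrier 4.6 kcal/mol: a gap of 0.1 kcal/mol, inside the margin.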